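`C[CH:6]=[N+:4]=[N-:9].C[C:8](C(=O)C(F)(F)F)=[CH2:5]`

The reacting carbon C6 of `C[CH:6]=[N+:4]=[N-:9]` bears a methyl group and a hydrogen, and it is bonded to N4, which in turn is bonded to the terminal N9. In `[CH2:5]=[C:8](C)C(=O)C(F)(F)F` the alkene carbon C8 bears a methyl group and a ketone carbonyl that carries a trifluoromethyl group, while its partner C5 is a methylene end. The whole step reads `C[CH:6]=[N+:4]=[N-:9].C[C:8](C(=O)C(F)(F)F)=[CH2:5]>>C[C@H:6]1[N:4]=[N:9][CH2:5][C@:8]1(C)C(=O)C(F)(F)F`. As drawn, from left to right, this step is a 1,3-dipolar cycloaddition of a diazo compound to an alkene. As drawn, the new bonds C6-C8 and N9-C5 form, while C6-N4 and C8-C5 each drop to a single bond. At the transition state the reacting atoms form a ring of five atoms, and the carbonyl group on C8 is s-trans.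

From the structures, the trifluoromethyl ketone should strongly lower the unoccupied orbital of the alkene, and that should keep the barrier down. The forecaster reasoned that the quaternary centre forming at C8 would exact a price, and the methyl group on C6 was expected to add further hindrance. For the overall energy the forecaster reasoned that trading pi bonds for sigma bonds would release a great deal of energy. The closing five-membered ring and the lost conjugation of the alkene with the ketone should temper that release.

For what follows, unless something else is named, barriers are counted from the separated molecules and given in electronic energy, in the gas phase, at ωB97M-V/def2-TZVP//B3LYP-D3(BJ)/def2-SVP. The calculation finds a 9.2 kcal/mol barrier above the separated molecules, in electronic energy at ωB97M-V/def2-TZVP//B3LYP-D3(BJ)/def2-SVP in the gas phase. The blind forecast of 12.0 kcal/mol for the barrier in electronic energy above the separated molecules at ωB97M-V/def2-TZVP//B3LYP-D3(BJ)/def2-SVP in the gas phase proved 2.8 kcal/mol too high. With zero-point energy included, the saddle point stands at an 11.1 kcal/mol barrier above the separated molecules, in electronic energy with zero-point energy at ωB97M-V/def2-TZVP//B3LYP-D3(BJ)/def2-SVP in the gas phase. The enthalpy of activation is the enthalpy of the saddle point minus that of the reactants, with zero-point energy, thermal energy and the pressure-volume term included beside the electronic energy. In enthalpy the count comes to a 10.1 kcal/mol barrier above the separated molecules, in enthalpy at ωB97M-V/def2-TZVP//B3LYP-D3(BJ)/def2-SVP in the gas phase. Free energy in the harmonic treatment brings a 24.9 kcal/mol barrier above the separated molecules, in free energy (harmonic, 1 atm) at ωB97M-V/def2-TZVP//B3LYP-D3(BJ)/def2-SVP in the gas phase. Treating the low modes after Grimme gives a 25.0 kcal/mol barrier above the separated molecules, in free energy (low modes after Grimme, 1 atm) at ωB97M-V/def2-TZVP//B3LYP-D3(BJ)/def2-SVP in the gas phase. A change of standard state leads to a 23.1 kcal/mol barrier above the separated molecules, in free energy (low modes after Grimme, 1 M) at ωB97M-V/def2-TZVP//B3LYP-D3(BJ)/def2-SVP in the gas phase.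

The zero of the count can also be set at the complex of the two partners, the minimum at the reactant end of the path. From there the climb is a 15.0 kcal/mol barrier above the complex of the two partners, in electronic energy at ωB97M-V/def2-TZVP//B3LYP-D3(BJ)/def2-SVP in the gas phase. The same saddle point, in free energy with low modes after Grimme, shows a 17.2 kcal/mol barrier above the complex of the two partners, in free energy (low modes after Grimme, 1 atm) at ωB97M-V/def2-TZVP//B3LYP-D3(BJ)/def2-SVP in the gas phase. Counted from the complex of the two partners the barrier in electronic energy at B3LYP-D3(BJ)/def2-SVP in the gas phase is 9.2 kcal/mol higher than counted from the separated molecules. One caution: in a basis of this size each partner borrows the other's basis functions once the two are close, which lowers the complex and the transition state by a few kcal/mol against the separated molecules (basis-set superposition).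

The step leads to a -21.8 kcal/mol reaction energy between the minima at the two ends of the path, in electronic energy at B3LYP-D3(BJ)/def2-SVP in the gas phase. The path ends at a -30.9 kcal/mol reaction energy between the minima at the two ends of the path, in electronic energy at ωB97M-V/def2-TZVP//B3LYP-D3(BJ)/def2-SVP in the gas phase. The two sides differ by a -36.8 kcal/mol reaction energy between the separate, relaxed molecules of the two sides, in electronic energy at ωB97M-V/def2-TZVP//B3LYP-D3(BJ)/def2-SVP in the gas phase. The blind forecast of -31.0 kcal/mol for the reaction energy in electronic energy between the separate, relaxed molecules of the two sides at ωB97M-V/def2-TZVP//B3LYP-D3(BJ)/def2-SVP in the gas phase proved 5.8 kcal/mol too high.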